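`C1=N[C@H]2[CH2:6][C@H:3]2[O:7]1`

Two bonds break in this step, C3-H3 and C6-C3, and one new bond forms, C6-H3. The whole change is `C1=N[C@H]2[CH2:6][C@H:3]2[O:7]1>>C1=N[C@@H]([CH3:6])[C-:3]=[O+:7]1`.

What does that mean for the skeleton? In the reactant `C1=N[C@H]2[CH2:6][C@H:3]2[O:7]1` the methylene carbon C6 and the carbon C3 are two members of a three-membered carbon ring, and this ring shares an edge with a five-membered ring that holds O7 and a nitrogen atom. C3 carries H3 and is bonded to O7. When C6-C3 breaks, the small ring opens. H3 leaves C3 and ends on C6, so the methylene group becomes a methyl group on the five-membered ring.

What is left at C3? In the product `C1=N[C@@H]([CH3:6])[C-:3]=[O+:7]1` this carbon has no hydrogen and is drawn with a negative formal charge. Its neighbour O7 is drawn with a positive formal charge, and C3-O7 rises to a double bond.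

Which atoms take part at the saddle point? C3, C6 and H3 are the reacting atoms, and at the saddle point they form a ring of three atoms. The hydrogen passes between two carbons whose own bond is being given up in the same step.

How high is the barrier for such a shift, and how much does the number move when the level is changed? A convention is needed before any energy is named: unless something else is named, an energy here is an electronic energy at B3LYP-D3(BJ)/def2-SVP in the gas phase, and a barrier is counted from the minimum at the reactant end of the path. The saddle point and the minima on both sides were optimised there, and every other level is a single point on those geometries. At the geometries' own level the calculation gives a 60.6 kcal/mol barrier in electronic energy above the minimum at the reactant end of the path at B3LYP-D3(BJ)/def2-SVP in the gas phase. For the energy difference between the two ends of the path it gives a reaction energy of 32.4 kcal/mol in electronic energy between the minima at the two ends of the path at B3LYP-D3(BJ)/def2-SVP in the gas phase.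

What happens with the same functional and basis set when the dispersion term is left out? The calculation then gives a 60.7 kcal/mol barrier in electronic energy above the minimum at the reactant end of the path at B3LYP/def2-SVP//B3LYP-D3(BJ)/def2-SVP in the gas phase. As for the shift, going from B3LYP-D3(BJ)/def2-SVP to B3LYP/def2-SVP//B3LYP-D3(BJ)/def2-SVP, in electronic energy in the gas phase, moves the barrier, counted from the minimum at the reactant end of the path, by 0.1 kcal/mol, which counts as about the same.

What does another functional with another basis set give? The calculation gives a 61.0 kcal/mol barrier in electronic energy above the minimum at the reactant end of the path at M06-2X/def2-TZVP//B3LYP-D3(BJ)/def2-SVP in the gas phase, along with a reaction energy of 34.3 kcal/mol in electronic energy between the minima at the two ends of the path at M06-2X/def2-TZVP//B3LYP-D3(BJ)/def2-SVP in the gas phase. Against the geometries' own level, going from B3LYP-D3(BJ)/def2-SVP to M06-2X/def2-TZVP//B3LYP-D3(BJ)/def2-SVP, in electronic energy in the gas phase, moves the barrier, counted from the minimum at the reactant end of the path, by 0.5 kcal/mol, which counts as about the same.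

And the remaining functional, in that same basis set? The calculation gives a 59.0 kcal/mol barrier in electronic energy above the minimum at the reactant end of the path at ωB97M-V/def2-TZVP//B3LYP-D3(BJ)/def2-SVP in the gas phase, along with a reaction energy of 30.6 kcal/mol in electronic energy between the minima at the two ends of the path at ωB97M-V/def2-TZVP//B3LYP-D3(BJ)/def2-SVP in the gas phase. As for the shift, going from B3LYP-D3(BJ)/def2-SVP to ωB97M-V/def2-TZVP//B3LYP-D3(BJ)/def2-SVP, in electronic energy in the gas phase, lowers the barrier, counted from the minimum at the reactant end of the path, by 1.6 kcal/mol.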